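For the bonds to be made and broken, start from the reaction as drawn: `N#Cc1ccc([N:1]=[N+:7]=[N-:4])cc1.C[C:6](C)=[CH:2][N+](=O)[O-]>>C[C:6]1(C)[N:1](c2ccc(C#N)cc2)[N:7]=[N:4][C@@H:2]1[N+](=O)[O-]`. N1-C6 forms, joining the end of the azide that carries the benzene ring to the alkene carbon with the two methyl groups. N4-C2 forms, joining the far end of the azide to the alkene carbon that carries the nitro group and one hydrogen. C6-C2 drops to a single bond, and so does N1-N7. The drawn product has a five-membered ring of C6, N1, N7, N4 and C2, with the cyano group still on the benzene ring at N1. As drawn, from left to right, this step is a 1,3-dipolar cycloaddition of an azide to an alkene.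

The saddle point and the minima on both sides were optimised at B3LYP-D3(BJ)/def2-SVP, and each further level is a single point on those structures. How high is the barrier for this pair of molecules? What does each further level give for the same saddle point? And how large is each shift from the geometry's own level?

Here the level is B3LYP-D3(BJ)/def2-SVP in the gas phase, energies are told in electronic energy and a barrier is measured from the separated molecules, save where something else is named. The geometry's own level shows a barrier of 14.1 kcal/mol in electronic energy above the separated molecules at B3LYP-D3(BJ)/def2-SVP in the gas phase. A second functional on the same basis set shows a barrier of 14.1 kcal/mol in electronic energy above the separated molecules at PBE0-D3(BJ)/def2-SVP//B3LYP-D3(BJ)/def2-SVP in the gas phase. Turning to other basis sets, the first single point gives a barrier of 12.7 kcal/mol in electronic energy above the separated molecules at B3LYP-D3(BJ)/6-31G(d)//B3LYP-D3(BJ)/def2-SVP in the gas phase. The next entry in that series comes to a barrier of 18.1 kcal/mol in electronic energy above the separated molecules at B3LYP-D3(BJ)/def2-TZVP//B3LYP-D3(BJ)/def2-SVP in the gas phase. The third entry in that series has a barrier of 22.9 kcal/mol in electronic energy above the separated molecules at B3LYP/6-31G(d)//B3LYP-D3(BJ)/def2-SVP in the gas phase. The series ends with a barrier of 18.3 kcal/mol in electronic energy above the separated molecules at ωB97X-D/6-311+G(d,p)//B3LYP-D3(BJ)/def2-SVP in the gas phase.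

Now the two ends of the step, the azide and alkene on one side and the ring on the other. The geometry's own level has a reaction energy of -22.3 kcal/mol in electronic energy between the separate, relaxed molecules of the two sides at B3LYP-D3(BJ)/def2-SVP in the gas phase. The second functional has a reaction energy of -29.6 kcal/mol in electronic energy between the separate, relaxed molecules of the two sides at PBE0-D3(BJ)/def2-SVP//B3LYP-D3(BJ)/def2-SVP in the gas phase. Among the other basis sets, the first entry has a reaction energy of -23.1 kcal/mol in electronic energy between the separate, relaxed molecules of the two sides at B3LYP-D3(BJ)/6-31G(d)//B3LYP-D3(BJ)/def2-SVP in the gas phase. The next one has a reaction energy of -15.4 kcal/mol in electronic energy between the separate, relaxed molecules of the two sides at B3LYP-D3(BJ)/def2-TZVP//B3LYP-D3(BJ)/def2-SVP in the gas phase. The third entry has a reaction energy of -13.1 kcal/mol in electronic energy between the separate, relaxed molecules of the two sides at B3LYP/6-31G(d)//B3LYP-D3(BJ)/def2-SVP in the gas phase. The final entry has a reaction energy of -26.6 kcal/mol in electronic energy between the separate, relaxed molecules of the two sides at ωB97X-D/6-311+G(d,p)//B3LYP-D3(BJ)/def2-SVP in the gas phase.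

Back to the barrier, taking the levels one at a time in that same order and setting each against the geometry's own level. For the second functional, in electronic energy in the gas phase, the change from B3LYP-D3(BJ)/def2-SVP to PBE0-D3(BJ)/def2-SVP//B3LYP-D3(BJ)/def2-SVP moves the barrier, counted from the separated molecules, by 0.0 kcal/mol: the two values count as about the same. For the first of the other basis sets, in electronic energy in the gas phase, the change from B3LYP-D3(BJ)/def2-SVP to B3LYP-D3(BJ)/6-31G(d)//B3LYP-D3(BJ)/def2-SVP lowers the barrier, counted from the separated molecules, by 1.4 kcal/mol. For the next one, in electronic energy in the gas phase, the change from B3LYP-D3(BJ)/def2-SVP to B3LYP-D3(BJ)/def2-TZVP//B3LYP-D3(BJ)/def2-SVP raises the barrier, counted from the separated molecules, by 4.0 kcal/mol. For the third entry, in electronic energy in the gas phase, the change from B3LYP-D3(BJ)/def2-SVP to B3LYP/6-31G(d)//B3LYP-D3(BJ)/def2-SVP raises the barrier, counted from the separated molecules, by 8.8 kcal/mol. For the final entry, in electronic energy in the gas phase, the change from B3LYP-D3(BJ)/def2-SVP to ωB97X-D/6-311+G(d,p)//B3LYP-D3(BJ)/def2-SVP raises the barrier, counted from the separated molecules, by 4.2 kcal/mol.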